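At the reactant end of the path, before any bond has started to change, there is one molecule, `CC(C)(C)[C:4]1=[CH:2][CH2:5][S:3](=O)(=O)[CH2:8][CH:1]=[CH:10]1`. What is joined to what in it? Going round from S3, the ring runs through C5, C2, C4, C10, C1 and C8 and closes back on S3: a seven-membered ring of six carbons and one sulfur. S3 carries two oxygens, each drawn with a double bond. The ring holds two carbon-carbon double bonds, C2-C4 and C10-C1, and the single bond C4-C10 joins them.

What does the step make of this molecule? The whole reaction, with labels on the reacting atoms, is `CC(C)(C)[C:4]1=[CH:2][CH2:5][S:3](=O)(=O)[CH2:8][CH:1]=[CH:10]1>>CC(C)(C)/[C:4]([CH:2]=[CH2:5])=[CH:10]/[CH:1]=[CH2:8].O=[S:3]=O`. One molecule goes in and two come out: the open-chain triene `C=C/C=C(\C=C)C(C)(C)C` and sulfur dioxide `O=S=O`.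

As drawn, from left to right, this step is a cheletropic loss of sulfur dioxide from a 2,7-dihydrothiepine 1,1-dioxide to a hexa-1,3,5-triene whose middle double bond is cis along the chain.

Which bonds break, and does any new link appear? Two bonds break, C5-S3 and C8-S3. These are the two bonds that tie S3 to the ring carbons, and once both are gone S3 leaves with its two oxygens. No bond forms between atoms that were apart in the reactant. The ring is opened, and the six carbons stay in their sequence as a chain from C5 to C8.

What becomes of the carbon chain itself? The double bonds shift along it. C5-C2 rises to a double bond, and so does C1-C8 at the far end. C4-C10 rises to a double bond in the middle of the chain. C2-C4 drops to a single bond, and C10-C1 does too. The chain then reads double, single, double, single, double from C5 to C8.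

What stands at and beside the reacting atoms? C5 and C8 are both methylene groups, each with two hydrogens and no other substituent, and they end up as the two methylene ends of the triene. C2 and C1, their neighbours in the ring, carry one hydrogen each, as does C10. The one substituent on the carbons is the tert-butyl group on C4, and it stays there throughout. C4 is bonded to C2 and to C10. That places the tert-butyl carbon C4 two bonds from C5 and three bonds from C8, so the two ends of the sulfur bridge are unlike as drawn.

Energies are electronic, at B3LYP-D3(BJ)/def2-SVP in the gas phase, counted from the minimum at the reactant end of the path; how far a bond has come means the share made of its change in Wiberg bond order between the path's two ends. 22.1 kcal/mol is the barrier, +10.7 kcal/mol the reaction energy. The saddle point in numbers: C5-S3 2.51 Å (bond order 0.20) and C8-S3 2.23 Å (bond order 0.35).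

At the saddle point the two breaking bonds have come 63% of their way on the mean; its class, 106 steps computed alike, has a median of 64%, with eight of ten from 59% to 67%: this step lies inside that span. Of these steps the half with a reaction energy of +12.3 kcal/mol or under has its saddle points at a median of 63%, the other half at 65%: 2 points apart, the less uphill half the less far along, but step by step the tie is weak (a correlation of +0.47 between reaction energy and progress; under +0.50): in this class the two halves do not part clearly; this step is of the less uphill half. Its class beside two others computed alike, in the order of their median reaction energies; each gives that median and the median of how far the bonds have come at the saddle points: a hydride shift from boron to carbon in the Lewis adduct of a borane and a carbonyl compound, 238 steps: -37.7 kcal/mol, 9%; a transfer of two hydrogens from an amine borane to an imine, 82 steps: -20.6 kcal/mol, 38%; this step's class, 106 steps: +12.3 kcal/mol, 64%. In this step's class the bonds have come within 5 points of the class's median in eight of ten or more of the steps: so much to allow for on a next step of the class. The def2-SVP basis is too small for the bonds of oxidised sulfur. With the geometries unchanged, a better level, ωB97M-V/def2-TZVP, gives this step a barrier of 39.2 kcal/mol and a reaction energy of +22.4 kcal/mol. At ωB97M-V/def2-TZVP the median reaction energy for this step's class would be about +22 kcal/mol in place of +12.3 kcal/mol.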